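Two bonds have to break in `C[C@@H:3]1[C:6](=[O:2])[CH2:1][CH:8]=[C:5]1c1cc(F)cc(F)c1>>C/[CH:3]=[C:5](\c1cc(F)cc(F)c1)[CH:8]=[CH2:1].[C-:6]#[O+:2]`: C3-C6 and C1-C6. No new bond joins atoms that were apart, and the rest of the change is a shift of bond order among atoms already bonded. C3-C5 rises to a double bond, C8-C1 rises to a double bond, and C5-C8 drops to a single bond. C6-O2 rises to a triple bond. As drawn, from left to right, this step is a cheletropic loss of carbon monoxide from a cyclic ketone to a diene.

The ketone as drawn is a ring of five atoms: C3, C6, C1, C8 and C5. C6 carries the oxygen O2, C3 carries the methyl group, and C5 carries the aromatic ring with its two fluorines. Both ring bonds at C6 go, so C6 and O2 leave as one molecule, and C3, C5, C8 and C1 remain as a chain of four carbons, with the methyl group on C3 and the aromatic ring on C5.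

Anyone planning a route with this ketone has two plain questions. How high is the saddle point on the way to those products? And how much does that height depend on the level of theory used to price it?

The saddle point and the minima on both sides were optimised at B3LYP-D3(BJ)/def2-SVP, in gas phase. PBE0-D3(BJ)/def2-SVP and ωB97X-D/6-311+G(d,p) enter as single points on those geometries. The level is B3LYP-D3(BJ)/def2-SVP in the gas phase and the energies are given in electronic energy, unless something else is named; a barrier is counted from the reactant at its lowest located minimum.

I read the shifts first, one level at a time. In electronic energy in the gas phase, the change from B3LYP-D3(BJ)/def2-SVP to PBE0-D3(BJ)/def2-SVP//B3LYP-D3(BJ)/def2-SVP raises the barrier, counted from the reactant at its lowest located minimum, by 6.8 kcal/mol. The second single point comes next: in electronic energy in the gas phase, the change from B3LYP-D3(BJ)/def2-SVP to ωB97X-D/6-311+G(d,p)//B3LYP-D3(BJ)/def2-SVP raises the barrier, counted from the reactant at its lowest located minimum, by 4.5 kcal/mol.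

Now the barriers themselves, starting from the level of the geometries. The calculation puts the loss of carbon monoxide at a barrier in electronic energy above the reactant at its lowest located minimum at B3LYP-D3(BJ)/def2-SVP in the gas phase that comes to 53.6 kcal/mol. The saddle point then carries a barrier in electronic energy above the reactant at its lowest located minimum at PBE0-D3(BJ)/def2-SVP//B3LYP-D3(BJ)/def2-SVP in the gas phase that comes to 60.4 kcal/mol. The last of the three is a barrier in electronic energy above the reactant at its lowest located minimum at ωB97X-D/6-311+G(d,p)//B3LYP-D3(BJ)/def2-SVP in the gas phase that comes to 58.1 kcal/mol.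

What is the balance between the ketone and its two products, `C=C/C(=C/C)c1cc(F)cc(F)c1` and `[C-]#[O+]`? The step comes out with a reaction energy of 30.5 kcal/mol in electronic energy between the separate, relaxed molecules of the two sides at B3LYP-D3(BJ)/def2-SVP in the gas phase. Beside it stands a reaction energy of 40.4 kcal/mol in electronic energy between the separate, relaxed molecules of the two sides at PBE0-D3(BJ)/def2-SVP//B3LYP-D3(BJ)/def2-SVP in the gas phase. The third figure is a reaction energy of 28.7 kcal/mol in electronic energy between the separate, relaxed molecules of the two sides at ωB97X-D/6-311+G(d,p)//B3LYP-D3(BJ)/def2-SVP in the gas phase.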